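Let us start with the bonds, and you can follow them on `C[CH:1]=[O:9].C[CH:2]1C[C:4]1(O)[OH:6]>>C[CH:1]([OH:9])[CH:2](C)C[C:4](O)=[O:6]`. Two bonds form: C1-C2 forms between the two molecules, and O9-H6 forms as well. Two bonds break: C2-C4 breaks, and O6-H6 breaks. What are the two molecules? One is the aldehyde `C[CH:1]=[O:9]`, whose carbonyl carbon is C1 and whose carbonyl oxygen is O9. The other is `C[CH:2]1C[C:4]1(O)[OH:6]`, a ring of three carbons in which C4 carries two hydroxyl groups and C2 carries a methyl group.

Now read the drawn structures forward. C2-C4 is an edge of that small carbon ring, so the ring opens once this bond breaks. C2 is then bonded to C1. The hydrogen H6 passes from O6 to O9. C4-O6 rises to a double bond, and C4, still holding its other hydroxyl group, becomes the carbon of a carboxylic acid. C1-O9 drops to a single bond, and O9 ends as a hydroxyl oxygen. The product is `CC(O)C(C)CC(=O)O`.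

How are the reacting atoms arranged at the saddle point? They form a ring of six atoms: C1, C2, C4, O6, H6 and O9.

The saddle point was located at B3LYP-D3(BJ)/def2-SVP, and three other levels were then applied as single points. Before any energy you need the convention: what follows is electronic energy at B3LYP-D3(BJ)/def2-SVP in the gas phase wherever nothing else is named, with each barrier counted from the separated molecules.

So here are your questions. What does a change of level do to the computed barrier of this one step, in which direction, and by how much?

Take the shifts in turn, beginning with the same name without its added term. In the calculation, going from B3LYP-D3(BJ)/def2-SVP to B3LYP/def2-SVP//B3LYP-D3(BJ)/def2-SVP, in electronic energy in the gas phase, raises the barrier, counted from the separated molecules, by 7.2 kcal/mol. Next, going from B3LYP-D3(BJ)/def2-SVP to M06-2X/def2-TZVP//B3LYP-D3(BJ)/def2-SVP, in electronic energy in the gas phase, raises the barrier, counted from the separated molecules, by 7.7 kcal/mol. For the remaining level, going from B3LYP-D3(BJ)/def2-SVP to ωB97M-V/def2-TZVP//B3LYP-D3(BJ)/def2-SVP, in electronic energy in the gas phase, raises the barrier, counted from the separated molecules, by 8.6 kcal/mol.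

And how high is the barrier itself in each case? Here you have all four values side by side: with the saddle point and the minima on both sides kept as optimised at B3LYP-D3(BJ)/def2-SVP, the barrier in electronic energy above the separated molecules in the gas phase comes to 15.9 kcal/mol at B3LYP-D3(BJ)/def2-SVP, 23.0 kcal/mol at B3LYP/def2-SVP, 23.6 kcal/mol at M06-2X/def2-TZVP and 24.5 kcal/mol at ωB97M-V/def2-TZVP.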